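Which bonds have to be made and broken in `FC(F)[C:1]#[N+:3][S-:4].C[C:7](C)=[CH:8]c1ccoc1>>C[C:7]1(C)[C:1](C(F)F)=[N:3][S:4][C@H:8]1c1ccoc1`? C1-C7 and S4-C8 have to be made, and those two are the whole list of new bonds. C1-N3 drops to a double bond and C7-C8 drops to a single bond. Both atom pairs stay bonded, so nothing breaks in this step. As drawn, from left to right, this step is a 1,3-dipolar cycloaddition of a nitrile sulfide to an alkene.

Now take the partners in turn. What is `FC(F)[C:1]#[N+:3][S-:4]`? It is a chain of three atoms, C1, N3 and S4, with a triple bond C1-N3 and with S4 singly bonded to N3. N3 bears the formal plus charge and S4 the formal minus charge. What stands on C1? A difluoromethyl group: one carbon holding two fluorines and one hydrogen. N3 and S4 bear no substituent of any kind.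

And the alkene `C[C:7](C)=[CH:8]c1ccoc1`? Its double bond is C7-C8. C7 bears two methyl groups and no hydrogen. C8 bears one hydrogen and a furan ring, joined through a ring carbon that is not bonded to the ring oxygen. You therefore have three carbon substituents on the double bond, two at one end and one at the other.

Now pair the ends. C1 meets C7, and S4 meets C8. So the carbon with the difluoromethyl group is joined to the carbon with the two methyl groups, and the sulfur is joined to the carbon with the furan ring.

What comes out? The product `C[C:7]1(C)[C:1](C(F)F)=[N:3][S:4][C@H:8]1c1ccoc1` is a five-membered ring of three carbons, one nitrogen and one sulfur. Walk round it and you go from C7 to C1, from C1 to N3, from N3 to S4, from S4 to C8, and from C8 back to C7. The formal charges on N3 and S4 are gone. C1 keeps its difluoromethyl group and now holds the double bond to N3. C7 is bonded to four carbons: C1, C8 and the two methyl carbons. C8 holds S4, C7, its hydrogen and the furan ring.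

A bond's progress is the share made of its change in Wiberg bond order from end to end of the path; the energies, electronic, in the gas phase, at B3LYP-D3(BJ)/def2-SVP, count from the complex of the two partners. 11.1 kcal/mol is the barrier, -40.9 kcal/mol the reaction energy. The saddle point has C1-C7 at 2.25 Å (bond order 0.27) and S4-C8 at 3.02 Å (bond order 0.18). 24%: so far, on the mean, the two forming bonds have come at the saddle point; over 410 steps of the class, computed alike, the median is 27%, and the middle eight tenths run from 22% to 32%: this step lies inside that span. Cut in two at their median reaction energy, -33.6 kcal/mol, these steps part so: the more downhill half has its saddle points at a median of 26%, the other half at 29%: in this class the bonds have come less far at the saddle points of the more downhill steps; this step is of the more downhill half. Its class beside two others computed alike, in the order of their median reaction energies; each gives that median and the median of how far the bonds have come at the saddle points: this step's own class, 410 steps: -33.6 kcal/mol, 27%; 299 steps of the kind a 1,3-dipolar cycloaddition of a sulfine (a thiocarbonyl oxide) to an alkene: -30.6 kcal/mol, 37%; 210 steps of the kind an electrocyclic ring opening of a cyclobutene: -9.5 kcal/mol, 45%. In this step's class the bonds have come within 5 points of the class's median in eight of ten or more of the steps: so much to allow for on a next step of the class; less far the more downhill that next step is. With the geometries unchanged, a better level, ωB97M-V/def2-TZVP, gives this step a barrier of 15.7 kcal/mol and a reaction energy of -52.7 kcal/mol. At ωB97M-V/def2-TZVP the median reaction energy for this step's class would be about -44 kcal/mol in place of -33.6 kcal/mol. At ωB97M-V/def2-TZVP the median reaction energy for the 1,3-dipolar cycloaddition of a sulfine to an alkene would be about -27 kcal/mol in place of -30.6 kcal/mol.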